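Student: How close can somebody get to the transition state of this dihydrogen loss with nothing but the drawn structures to go on?

Tutor: Let us begin with what the forecaster could see, and what not. It had the reactant `O=[CH:1][C@H:9]1[C@H:4]2CCN21`, the two products `[H][H]` and `O=[C-][C@H]1C2=[N+]1CC2`, the list of bonds that change, the level of theory and the medium. It had no energy, no distance and no bond order of the calculation.

The drawing itself tells us this. C1 is the aldehyde carbon and carries H1. C4 is the carbon shared by the three-membered and the four-membered ring, and it carries H4. C9 stands between C1 and C4. In this step C1-H1 breaks, C4-H4 breaks, and H1-H4 forms. As drawn, the product that remains has a formal negative charge on C1 and a double bond from C4 to a formally positive nitrogen. The reacting atoms H1, C1, C9, C4 and H4 make up a ring of five atoms at the saddle point.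

Now the reasoning toward the guesses. The forecaster reasoned that no new bond between the two carbons would pay for the two bonds given up. It expected the charge-separated product to lie very high in energy. The forecaster argued that strong bonds to hydrogen would have to be stretched while the two hydrogens were still travelling toward each other, so that the barrier should be very costly. It also expected the ring-fusion carbon to resist flattening toward the iminium, which should add to the cost. From the costly product the forecaster inferred that the transition state would be late. On the geometry it expected the bonds from carbon to hydrogen to be clearly stretched, and it expected the two hydrogens to stand already close to their separation in free dihydrogen.

Then the calculation. For the geometry of the saddle point it gives 0.98 Å for H1-H4 and 1.83 Å for C1-H1 and 1.51 Å for C4-H4 at the transition state. For reference, the path starts with a C1-H1 distance of 1.12 Å at the reactant end of the path and a C4-H4 distance of 1.10 Å, and it finishes with an H1-H4 distance of 0.77 Å at the product end of the path. The saddle point has a single imaginary frequency of 1348i cm-1.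

To ask how far each bond has come, we need a convention: charges are IAO charges and bond orders are Wiberg bond orders in the IAO basis, at B3LYP-D3(BJ)/def2-SVP. By that count, C1-H1 has covered 70% of the way to its product bond order at the transition state, while H1-H4 has covered 54% of the way to its product bond order. For the remaining bond, C4-H4 has covered 56% of the way to its product bond order. As for the course of the path, along the path the bonds change in one stage.

Only now do we need energies, and they too have a convention: unless something else is named, an energy here is an electronic energy at ωB97M-V/def2-TZVP on geometries from B3LYP-D3(BJ)/def2-SVP in the gas phase, and a barrier is counted from the minimum at the reactant end of the path. The calculation gives a barrier of 121.7 kcal/mol in electronic energy above the minimum at the reactant end of the path at ωB97M-V/def2-TZVP//B3LYP-D3(BJ)/def2-SVP in the gas phase. For the step from end to end it gives a reaction energy of 94.7 kcal/mol in electronic energy between the minima at the two ends of the path at ωB97M-V/def2-TZVP//B3LYP-D3(BJ)/def2-SVP in the gas phase.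

Now we can go through the guesses one by one. On the energy: the blind forecast of 98.0 kcal/mol for the barrier in electronic energy above the minimum at the reactant end of the path at ωB97M-V/def2-TZVP//B3LYP-D3(BJ)/def2-SVP in the gas phase came out 23.7 kcal/mol too low. On the place of the saddle point along the path: the blind forecast that the transition state would be late holds: the saddle point is late. On the new bond between the two hydrogens: the blind forecast of 1.00 Å for H1-H4 at the transition state came out 0.02 Å too long, which counts as a hit. On the aldehyde bond to hydrogen: the forecast of 1.55 Å for C1-H1 came out 0.28 Å too short.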